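Let us start with what is drawn on the board, `C[Si](C)(C)O[C:8](/[CH:2]=[CH:7]\[CH:4]=[CH2:5])=[CH2:6]`. We have an open chain of six carbons, C6, C8, C2, C7, C4, C5, with three double bonds along it. C8 carries the trimethylsilyloxy group through its oxygen. C6 and C5 are the two methylene ends, and the middle double bond, C7-C2, is drawn cis. The product `C[Si](C)(C)O[C:8]1=[CH:2][CH:7]=[CH:4][CH2:5][CH2:6]1` is a six-membered ring that still has the silyloxy group on a double-bond carbon.

Reading the two drawings against each other, C5-C6 forms. C5-C4, C7-C2 and C8-C6 each drop to a single bond. C4-C7 and C2-C8 each rise to a double bond.

What would one expect from that alone? The forecaster reasoned that six electrons shift around a cyclic array as the two ends turn toward each other, and it reasoned that such a delocalised array should keep the climb moderate. The forecaster thought the oxygen substituent would push electron density into the triene and should ease the closure somewhat against an unsubstituted chain. It expected this help to stay limited because C8 takes no part in the new bond. For the energy of reaction, the forecaster argued that a pi bond would be traded for a sigma bond, which should release energy. The forecaster assumed that part of this would be given back through ring formation and the loss of one unit of conjugation.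

Now we need a convention: energies are given in electronic energy at ωB97M-V/def2-TZVP//B3LYP-D3(BJ)/def2-SVP in the gas phase, unless something else is named, and a barrier is counted from the reactant at its lowest located minimum. For the closure of the ring we then write down a barrier of 30.5 kcal/mol in electronic energy above the reactant at its lowest located minimum at ωB97M-V/def2-TZVP//B3LYP-D3(BJ)/def2-SVP in the gas phase. On the height of that climb, the blind forecast of 28.0 kcal/mol for the barrier in electronic energy above the reactant at its lowest located minimum at ωB97M-V/def2-TZVP//B3LYP-D3(BJ)/def2-SVP in the gas phase was 2.5 kcal/mol too low. The blind forecast of -15.0 kcal/mol for the reaction energy in electronic energy between the separate, relaxed molecules of the two sides at ωB97M-V/def2-TZVP//B3LYP-D3(BJ)/def2-SVP in the gas phase was 5.9 kcal/mol too high.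

From where do we count? Starting at the other zero, the same saddle point shows a barrier of 23.8 kcal/mol in electronic energy above the minimum at the reactant end of the path at ωB97M-V/def2-TZVP//B3LYP-D3(BJ)/def2-SVP in the gas phase.

Next we keep the geometries and change the method: the barrier in electronic energy above the reactant at its lowest located minimum in the gas phase, always with the saddle point and the minima on both sides as optimised at B3LYP-D3(BJ)/def2-SVP, comes to 28.5 kcal/mol at B3LYP-D3(BJ)/def2-SVP, 29.0 kcal/mol at B3LYP-D3(BJ)/def2-TZVP, 30.9 kcal/mol at M06-2X/def2-TZVP, 27.3 kcal/mol at PBE0-D3(BJ)/def2-TZVP and 30.5 kcal/mol at ωB97M-V/def2-TZVP. Against the geometry's own method, going from B3LYP-D3(BJ)/def2-SVP to M06-2X/def2-TZVP//B3LYP-D3(BJ)/def2-SVP, in electronic energy in the gas phase, raises the barrier, counted from the reactant at its lowest located minimum, by 2.4 kcal/mol. In the other direction, going from B3LYP-D3(BJ)/def2-SVP to PBE0-D3(BJ)/def2-TZVP//B3LYP-D3(BJ)/def2-SVP, in electronic energy in the gas phase, lowers the barrier, counted from the reactant at its lowest located minimum, by 1.2 kcal/mol.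

The surroundings come at the end. For acetonitrile, going from the gas phase to the SMD (solvation model based on density) continuum model of acetonitrile at B3LYP-D3(BJ)/def2-SVP, in electronic energy, moves the barrier, counted from the reactant at its lowest located minimum, by 0.8 kcal/mol, which counts as about the same. For toluene, going from the gas phase to the SMD (solvation model based on density) continuum model of toluene at B3LYP-D3(BJ)/def2-SVP, in electronic energy, moves the barrier, counted from the reactant at its lowest located minimum, by 0.8 kcal/mol, which counts as about the same.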